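Two groups flank the reacting atoms in the step `C[C:7]#[N+:8][N-:2][C:9](c1ccc(C(F)(F)F)cc1)=[CH2:3]>>C[C:7]1=[N:8][N:2]=[C:9](c2ccc(C(F)(F)F)cc2)[CH2:3]1`: a methyl group on C7 and, on C9, a phenyl ring that carries a trifluoromethyl group para to C9. C3 is a methylene end and bears neither group. The atoms C7, N8, N2, C9 and C3 form an open chain, with C7 and C3 at its two ends. N8 carries the formal positive charge and N2 the formal negative charge. In the reactant C7-N8 is drawn as a triple bond, N2-N8 and N2-C9 as single bonds, and C9-C3 as a double bond.

The step drawn here, read from left to right, is a 1,5-electrocyclisation of an N-vinyl nitrile imine.

C7-C3 is the one new bond that the drawing asks for. On the product side C7-N8 and N2-C9 are drawn double, N2-N8 and C9-C3 single, and no formal charge remains. The product holds a five-membered ring with two adjacent nitrogen atoms. C3 stands in that ring between C7 and C9 and keeps its two hydrogens. The methyl group and the substituted phenyl ring stay where they were drawn, on C7 and C9.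

What the drawing leaves open is the course of the energy along this path. Two conventions apply from here on. Charges are IAO charges and bond orders are Wiberg bond orders in the IAO basis. Unless something else is named, an energy here is an electronic energy at B3LYP-D3(BJ)/def2-SVP in the gas phase, and a barrier is counted from the minimum at the reactant end of the path.

The pair to watch is C7 and C3: at 26% of the stretch of the path in which the bonds change the electronic energy at B3LYP-D3(BJ)/def2-SVP in the gas phase is 17.4 kcal/mol above the minimum at the reactant end of the path, with C7-C3 at 2.43 Å (bond order 0.30). Where does the transition state lie? The transition state lies at 28% of the stretch of the path in which the bonds change. How far has the bond change come there? Judged by how far the bond change has come at the transition state, 25% (under 40% early, over 60% late), the transition state is early; the per cent of the stretch says where it lies on the way, which is another measure. How high is the climb to it? The calculation gives a barrier of 17.5 kcal/mol in electronic energy above the minimum at the reactant end of the path at B3LYP-D3(BJ)/def2-SVP in the gas phase. Beside it stands a barrier of 14.5 kcal/mol in electronic energy above the minimum at the reactant end of the path at ωB97M-V/def2-TZVP//B3LYP-D3(BJ)/def2-SVP in the gas phase.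

At what point of the stretch has C7-C3 come to the midpoint of its change? C7-C3 reaches half of its change at 46% of the stretch of the path in which the bonds change. Back at C7 and C3, at 51% of the stretch of the path in which the bonds change the electronic energy at B3LYP-D3(BJ)/def2-SVP in the gas phase is 11.3 kcal/mol above the minimum at the reactant end of the path, with C7-C3 at 2.18 Å (bond order 0.60). The point at 51% of that stretch is not the path's end: its energy stands 52.1 kcal/mol above the minimum at the product end of the path. Over the step, the calculation finds a reaction energy of -40.8 kcal/mol in electronic energy between the minima at the two ends of the path at B3LYP-D3(BJ)/def2-SVP in the gas phase. On the same geometries the more reliable ωB97M-V/def2-TZVP gives this step a reaction energy of -51.2 kcal/mol.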